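`[Au+:3]<-1(<-[P:2](C2CCCCC2)(C2CCCCC2)C2CCCCC2)<-[C:1](#[C:5]1c1cc(Cl)cc(c1[NH2:4])-c1ccc(C(=O)NCCCC)[nH]1)C`

The cyclohexyl rings stay on P2, and P2 stays on Au3. The chlorine stays on the benzene ring. The pyrrole stays on that ring too, with its amide and butyl chain untouched. I write the step out: `[Au+:3]<-1(<-[P:2](C2CCCCC2)(C2CCCCC2)C2CCCCC2)<-[C:1](#[C:5]1c1cc(Cl)cc(c1[NH2:4])-c1ccc(C(=O)NCCCC)[nH]1)C>>[Au:3]([C:5]1c2c([NH2+:4][C:1]=1C)c(cc(c2)Cl)-c1ccc(C(=O)NCCCC)[nH]1)<-[P:2](C1CCCCC1)(C1CCCCC1)C1CCCCC1`. The step is the closure of a five-membered ring by a neighbouring heteroatom on a gold-bound alkyne. The ligands on Au3 at the start include tricyclohexylphosphine. Behind the coordinates and energies stands a neural network potential, OrbMol v2. Now I look at the other ligand. It is the alkyne C1-C5, held side-on by Au3. C1 carries a methyl group. C5 carries the benzene ring, and N4 is the amino group on the neighbouring ring carbon. In the end structure, N4 sits in a new ring with C1, C5 and the benzene carbons between them. It carries a positive charge there, and Au3 sits on C5 alone. As drawn, C1-N4 forms while Au3-C1 breaks. The system carries a single positive charge, with no counterion. How near does N4 come to C1 on the way up? C1-N4 is 2.29 Å at the top of the barrier and 1.52 Å in the final form. Does Au3 let go of C1 early or late? In the starting form Au3-C1 is 2.32 Å, at the top of the barrier 2.77 Å, in the final form 3.08 Å. And what does Au3 do with C5? Au3-C5 is 2.30 Å in the starting form, 2.11 Å at the top of the barrier and 2.07 Å in the final form. What happens to the C5-C1 link itself? C5-C1 is 1.22 Å in the starting form, 1.26 Å at the top of the barrier and 1.33 Å in the final form. Does the alkyne bend away from Au3 at C5? The angle Au3-C5-C1 reads 108° at the top of the barrier, against 75° in the starting form and 128° in the final form. Does P2 stay in line with C5 through the gold? At the top of the barrier the angle P2-Au3-C5 is 172°, in the final form 177°. What does the climb cost? OrbMol v2 imitates ωB97M-V/def2-TZVPD, and a small network trained at this level on like steps corrected the electronic energies. Zero-point energy is left out of the electronic energies. Gas-phase electronic energy is meant, measured from the starting form. I read off a saddle point 17.9 kcal/mol above the start. A single initial conformer lies behind the barrier. The step ends 3.1 kcal/mol below its start, and the final form faces an activation barrier of 21.0 kcal/mol for the way back. Only this one step of the cycle was calculated.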